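Read as drawn, `FC(F)(F)c1ccc([S@@:8]([CH2:5][CH3:9])=[O:2])cc1` has three groups on its sulfur atom S8: the oxygen O2, drawn with a double bond; the methylene carbon C5 of an ethyl group; and a benzene ring that carries a trifluoromethyl group at the carbon para to S8. The sulfur is drawn with a defined configuration. C5 bears two hydrogens besides S8 and C9. Its neighbour C9 is the methyl end of the ethyl group, and it bears H9 and two other hydrogens. Neither carbon of the ethyl group carries a substituent beyond these atoms, and O2 is bonded to S8 alone. Within the one molecule, H9 and O2 are linked through the chain of C9, C5 and S8. The benzene ring and its trifluoromethyl group carry no labelled atom. With both sides written out, the step is `FC(F)(F)c1ccc([S@@:8]([CH2:5][CH3:9])=[O:2])cc1>>[CH2:9]=[CH2:5].FC(F)(F)c1ccc([S:8][OH:2])cc1`. As drawn, from left to right, this step is a sulfoxide syn elimination.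

Five bonds change in this step, and all of them lie in the labelled chain. C5-S8 breaks, and the ethyl group is severed from the sulfur. H9-C9 breaks. H9-O2 forms, a bond between two atoms that are not directly joined in the sulfoxide. C9-C5 rises to a double bond, and S8-O2 drops to a single bond. The right-hand side holds two molecules: ethene, `[CH2:9]=[CH2:5]`, with its new double bond, and the sulfenic acid `[OH:2][S:8]c1ccc(C(F)(F)F)cc1`, in which S8 now bears the benzene ring and O2, and O2 bears the former H9.

Both barriers count from the reactant at its lowest located minimum, at B3LYP-D3(BJ)/def2-SVP, with geometries and harmonic frequencies of that level, as an ideal gas at 298.15 K and 1 atm; in this class one molecule passes through the saddle point. Added here are the changes in zero-point energy and thermal enthalpy and the entropy term, which is minus the temperature times the change in entropy. 23.3 kcal/mol in electronic energy, 19.8 kcal/mol in free energy: a correction of -3.5 kcal/mol. Over 66 counted reactions of the class: a median of -4.0 kcal/mol, -4.8 kcal/mol to -3.1 kcal/mol for four in five; here it lies inside that range. Taking 4.0 kcal/mol off the electronic barrier of each of these reactions gave the one in free energy to within 0.9 kcal/mol in at least four cases in five: the margin to keep. 23.3 kcal/mol less 4.0 kcal/mol leaves 19.3 kcal/mol; computed: 19.8 kcal/mol; the gap, 0.5 kcal/mol, lies inside the margin. This step's electronic barrier is better taken from ωB97M-V/def2-TZVP, which on the same geometries gives 35.4 kcal/mol.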